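`[CH:7]#[N+:6][CH2-:8].COC(OC)[C:5]#[CH:9]>>COC(OC)[C:5]1=[CH:9][CH:7]=[N:6][CH2:8]1`

`[CH:7]#[N+:6][CH2-:8].N#Cc1cccc([C:5]#[CH:9])c1>>N#Cc1cccc([C:5]2=[CH:9][CH:7]=[N:6][CH2:8]2)c1`

Each of the two reactions drawn here, read from left to right, is a 1,3-dipolar cycloaddition of a nitrile ylide to an alkyne.

The dimethoxymethyl member and the 3-cyanophenyl member differ in one group, the substituent on C5 of the terminal alkyne. In the dimethoxymethyl member, C5 carries a single carbon that bears one hydrogen and two methoxy groups. In the 3-cyanophenyl member, C5 carries a benzene ring through one ring carbon, and a cyano group stands on that ring meta to the link. The other alkyne carbon, C9, bears one hydrogen in both members. The nitrile ylide is the same molecule in both: C7, bearing one hydrogen, is triple-bonded to N6, and N6 is bonded to the methylene carbon C8, with a formal positive charge on N6 and a formal negative charge on C8. Two bonds form, C7-C9 and C8-C5, and no bond breaks. The changed group stands directly on C5, an atom that gains a bond. Each product is a five-membered ring of C5, C9, C7, N6 and C8 that keeps the changed group on C5. C9-C5, a triple bond in the alkyne, is the carbon-carbon double bond of this ring, and a second double bond joins C7 to N6.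

A gap is called only where it is larger than 1.0 kcal/mol; a barrier means, for both members, the height above the separated molecules; no structure is optimised anew for either level: the geometries are those of B3LYP-D3(BJ)/def2-SVP; the numbers compared are electronic energies in the gas phase.

At B3LYP-D3(BJ)/def2-SVP the calculation gives 3.5 kcal/mol for the dimethoxymethyl member and 4.6 kcal/mol for the 3-cyanophenyl member; the dimethoxymethyl member's is the lower by 1.1 kcal/mol.

The dimethoxymethyl member comes to a barrier of 6.3 kcal/mol at ωB97M-V/def2-TZVP, the 3-cyanophenyl member to one of 7.7 kcal/mol; between the two lies a gap of 1.4 kcal/mol, the dimethoxymethyl member being the lower.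

Going from B3LYP-D3(BJ)/def2-SVP to ωB97M-V/def2-TZVP, the barrier of the dimethoxymethyl member moves by +2.8 kcal/mol, that of the 3-cyanophenyl member by +3.1 kcal/mol; taken as the 3-cyanophenyl member's barrier less the dimethoxymethyl member's, the gap is +1.1 kcal/mol at B3LYP-D3(BJ)/def2-SVP and +1.4 kcal/mol at ωB97M-V/def2-TZVP, a move of 0.3 kcal/mol.

Across 242 counted pairs of 245 reactions in this class, the median size of a barrier's move is 2.7 kcal/mol, that of a gap's move 0.4 kcal/mol; 0.7 kcal/mol or less is the move of eight gaps in ten; where the gap is called at B3LYP-D3(BJ)/def2-SVP, in 167 pairs, the order holds at ωB97M-V/def2-TZVP in 131, turns in none and is too close to call in 36; the class's count takes in this pair too.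

If a further pair of this class is in question, carry the gap over from B3LYP-D3(BJ)/def2-SVP to ωB97M-V/def2-TZVP unchanged and allow 0.7 kcal/mol, which covers eight cases of ten; the barriers themselves move at least twice as far: 2.7 kcal/mol in the median against 0.4 kcal/mol; none of these numbers says how accurate either level is.

For this pair the gap's move is 0.3 kcal/mol: within the 0.7 kcal/mol that covers eight cases of ten; the dimethoxymethyl member has the lower barrier at B3LYP-D3(BJ)/def2-SVP and at ωB97M-V/def2-TZVP alike: the order holds.

How often such an estimate holds was counted on some computed cases of the class; for further cases it may hold less often.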